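`CC[C@H:9]([CH:6]=[CH2:4])[N+:5](C)(C)[O-:7]>>CC/[CH:9]=[CH:6]/[CH2:4][O:7][N:5](C)C`

`C[N+:5](C)([C@H:9](C1CC1)[CH:6]=[CH2:4])[O-:7]>>C[N:5](C)[O:7][CH2:4]/[CH:6]=[CH:9]/C1CC1`

Read from left to right, both reactions drawn here are of one class: each is a [2,3]-Meisenheimer rearrangement of an allylic amine oxide.

The single change between the two structures is one group: an ethyl group in the ethyl member, a cyclopropyl group in the cyclopropyl member. The cyclopropyl group is a three-membered carbon ring, attached through one of its ring carbons. Everything else is common to both reactants, each an amine oxide whose nitrogen N5 bears a formal positive charge, two methyl groups, the oxygen O7 with its formal negative charge, and the carbon C9. C9 carries one hydrogen, the varied group and a vinyl unit, in which C6 is double-bonded to the terminal methylene carbon C4. The varied group thus sits directly on C9, an atom of a bond that breaks. In both reactions C4-O7 forms and C9-N5 breaks. C4-C6 drops to a single bond, and C6-C9 rises to a double bond. Each product is a neutral hydroxylamine ether, in which O7 links the dimethylamino nitrogen N5 to the methylene carbon C4. Its C6-C9 double bond is drawn trans, and the varied group stays on C9.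

Either member's barrier starts from the reactant at its lowest located minimum; the energies in both media rest on the geometries optimised in the gas phase; which barrier is the lower is said only for gaps over 1.0 kcal/mol; the barriers are given in electronic energy, all of them at B3LYP-D3(BJ)/def2-SVP.

For the ethyl member the barrier in the gas phase is 10.6 kcal/mol, for the cyclopropyl member it is 9.9 kcal/mol; at 0.7 kcal/mol apart the two are too close to call.

In a conductor-like polarizable continuum model of acetonitrile the calculation gives 14.8 kcal/mol for the ethyl member and 13.5 kcal/mol for the cyclopropyl member: the cyclopropyl member has the lower barrier, by 1.3 kcal/mol.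

The change from the gas phase to the conductor-like model of acetonitrile moves the ethyl member's barrier by +4.2 kcal/mol and the cyclopropyl member's by +3.6 kcal/mol: the gap (the cyclopropyl member's barrier less the ethyl member's) goes from -0.7 kcal/mol to -1.3 kcal/mol and so moves by 0.6 kcal/mol.

Over 196 counted pairs, made of 103 reactions of this class, by size, the median move is 4.2 kcal/mol for a barrier and 0.8 kcal/mol for a gap, and eight gaps of ten move by 1.4 kcal/mol or less; the order that is called in the gas phase, in 110 pairs, stands in the conductor-like model of acetonitrile in 99, is turned round in none and is too close to call in 11; the class's count takes in this pair too.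

Where a further pair of the class comes in, the gap in the conductor-like model of acetonitrile is estimated as the gap in the gas phase, plus or minus 1.4 kcal/mol in eight cases of ten; the barriers themselves move at least twice as far: 4.2 kcal/mol in the median against 0.8 kcal/mol; none of these numbers says how accurate the continuum model is.

For this pair the gap's move is 0.6 kcal/mol: within the 1.4 kcal/mol that covers eight cases of ten; too close to call in the gas phase, the pair's order is called in the conductor-like model of acetonitrile: the cyclopropyl member has the lower barrier.

How often such an estimate holds was counted on some computed cases of the class; for further cases it may hold less often.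

B3LYP-D3(BJ)/def2-SVP puts the gas-phase barriers too low: on the same geometries ωB97M-V/def2-TZVP gives 21.1 kcal/mol for the ethyl member and 20.9 kcal/mol for the cyclopropyl member.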